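`CCC[c:13]1[cH:10][cH:2][cH:3][c:9]([O:6][CH2:8][CH:1]=[CH2:7])[cH:5]1`

A: One bond has to be made, C5-C7, and one has to be broken, O6-C8, in this step: `CCC[c:13]1[cH:10][cH:2][cH:3][c:9]([O:6][CH2:8][CH:1]=[CH2:7])[cH:5]1>>CCC[C:13]1=[CH:10][CH:2]=[CH:3][C:9](=[O:6])[C@@H:5]1[CH2:7][CH:1]=[CH2:8]`.

B: Where do those atoms sit?

A: C8 is the methylene carbon on oxygen O6, and C7 is the terminal carbon of the allyl group, with C1 between them. C5 is a ring carbon with a hydrogen on it. Its ring neighbours are C9, which carries the oxygen, and C13, which carries the propyl group.

B: What else does the drawing demand?

A: C9-O6 rises to a double bond and C8-C1 rises to a double bond, while C1-C7 drops to a single bond. Inside the carbon ring, C5-C9, C3-C9 and C13-C5 drop to single bonds, C2-C10 drops to a single bond, and C3-C2 and C10-C13 rise to double bonds. The product is a ring ketone whose C5 carries a hydrogen and the allyl group, now bound through C7.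

B: What class of step is that?

A: The step drawn here, read from left to right, is a Claisen-type [3,3]-sigmatropic rearrangement of an allyl vinyl or allyl aryl ether, sulfide or amine.

B: Where was the geometry found?

A: The saddle point and the minima on both sides were optimised at B3LYP-D3(BJ)/def2-SVP in gas phase. Every other level here is a single point on those geometries. At the saddle point the reacting atoms O6, C8, C1, C7, C5 and C9 form a six-membered ring, and its shape is chair.

B: Then three questions are open. What does each other level do to the barrier? How high is the barrier at each level? What is the reaction energy at each?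

A: Terms first. What follows is electronic energy at B3LYP-D3(BJ)/def2-SVP in the gas phase, with each barrier counted from the reactant at its lowest located minimum, wherever nothing else is named.

B: Start with B3LYP-D3(BJ)/6-31G(d).

A: In the calculation, set against B3LYP-D3(BJ)/def2-SVP, B3LYP-D3(BJ)/6-31G(d)//B3LYP-D3(BJ)/def2-SVP lowers the barrier, counted from the reactant at its lowest located minimum, by 2.1 kcal/mol; both barriers are in electronic energy in the gas phase.

B: Now M06-2X/6-311+G(d,p).

A: For this single point, set against B3LYP-D3(BJ)/def2-SVP, M06-2X/6-311+G(d,p)//B3LYP-D3(BJ)/def2-SVP raises the barrier, counted from the reactant at its lowest located minimum, by 5.5 kcal/mol; both barriers are in electronic energy in the gas phase.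

B: And M06-2X/def2-TZVP?

A: As computed, set against B3LYP-D3(BJ)/def2-SVP, M06-2X/def2-TZVP//B3LYP-D3(BJ)/def2-SVP raises the barrier, counted from the reactant at its lowest located minimum, by 7.2 kcal/mol; both barriers are in electronic energy in the gas phase.

B: Now the barriers themselves, with the geometry's own level at the head and the others in that order.

A: As the calculation has it, keeping the structures of the saddle point and of the minima on both sides as B3LYP-D3(BJ)/def2-SVP gave them, the barrier in electronic energy above the reactant at its lowest located minimum in the gas phase is 33.9 kcal/mol at B3LYP-D3(BJ)/def2-SVP, 31.8 kcal/mol at B3LYP-D3(BJ)/6-31G(d), 39.4 kcal/mol at M06-2X/6-311+G(d,p) and 41.1 kcal/mol at M06-2X/def2-TZVP.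

B: And the reaction energy, from the reactant to the ketone `C=CC[C@H]1C(=O)C=CC=C1CCC`?

A: For the geometry's own level the calculation finds a reaction energy of 10.2 kcal/mol between the reactant and the product, each at its lowest located minimum, in electronic energy at B3LYP-D3(BJ)/def2-SVP in the gas phase. The first single point yields a reaction energy of 9.0 kcal/mol between the reactant and the product, each at its lowest located minimum, in electronic energy at B3LYP-D3(BJ)/6-31G(d)//B3LYP-D3(BJ)/def2-SVP in the gas phase. The next one yields a reaction energy of 10.5 kcal/mol between the reactant and the product, each at its lowest located minimum, in electronic energy at M06-2X/6-311+G(d,p)//B3LYP-D3(BJ)/def2-SVP in the gas phase. The remaining one yields a reaction energy of 12.6 kcal/mol between the reactant and the product, each at its lowest located minimum, in electronic energy at M06-2X/def2-TZVP//B3LYP-D3(BJ)/def2-SVP in the gas phase.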